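A sceptic starts with what is actually drawn: `C[Si](C)(C)[C@@H:4]1[C:5](=O)[CH:8]=[C:2]1OC(F)(F)F>>C[Si](C)(C)/[CH:4]=[C:2](/OC(F)(F)F)[CH:8]=[C:5]=O`

Which neighbours does each reacting atom have? C4 carries the trimethylsilyl group and one hydrogen, and it is bonded to C5 and C2. C5 is the carbonyl carbon and is bonded to C8. C8 carries one hydrogen and is joined to C2 by the drawn double bond. C2 carries the trifluoromethoxy group through its oxygen. The reactant holds a four-membered ring. On the product side, the trimethylsilyl group is still on C4 and the trifluoromethoxy group is still on C2.

Which bonds have to change? Set the two sides against each other: C5-C4 breaks, C5-C8 rises to a double bond, C2-C4 rises to a double bond, and C8-C2 drops to a single bond. The step drawn here, read from left to right, is an electrocyclic ring opening of a cyclobutenone to a vinylketene.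

The drawing ends there, and it leaves the energy open. How high is the saddle point? From which starting point is that height counted? Which method produces the number, and does the number move when the method is exchanged?

A barrier needs its terms stated: what follows is electronic energy at ωB97M-V/def2-TZVP on geometries from B3LYP-D3(BJ)/def2-SVP in the gas phase wherever nothing else is named, with each barrier counted from the reactant at its lowest located minimum. On those terms, the step has a 22.3 kcal/mol barrier in electronic energy above the reactant at its lowest located minimum at ωB97M-V/def2-TZVP//B3LYP-D3(BJ)/def2-SVP in the gas phase.

Now the starting point. The zero used so far is the reactant at its lowest located minimum. The path itself also has a minimum at its reactant end, and that minimum is a starting point of its own. Counted from there, the calculation has a 22.3 kcal/mol barrier in electronic energy above the minimum at the reactant end of the path at ωB97M-V/def2-TZVP//B3LYP-D3(BJ)/def2-SVP in the gas phase.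

What happens when the geometries stay and the method is exchanged? On the geometries optimised at B3LYP-D3(BJ)/def2-SVP, the saddle point's and those of the minima on both sides, the barrier in electronic energy above the reactant at its lowest located minimum in the gas phase comes to 19.7 kcal/mol at B3LYP-D3(BJ)/def2-SVP, 19.6 kcal/mol at B3LYP-D3(BJ)/6-31G(d), 23.1 kcal/mol at PBE0-D3(BJ)/def2-SVP, 23.6 kcal/mol at ωB97X-D/def2-TZVP and 22.3 kcal/mol at ωB97M-V/def2-TZVP.

Each of these can also be held against the level that supplied the geometries. Keep the functional and exchange the basis set: in electronic energy in the gas phase, the change from B3LYP-D3(BJ)/def2-SVP to B3LYP-D3(BJ)/6-31G(d)//B3LYP-D3(BJ)/def2-SVP moves the barrier, counted from the reactant at its lowest located minimum, by 0.1 kcal/mol, which counts as about the same. Now exchange the functional and keep the basis set: in electronic energy in the gas phase, the change from B3LYP-D3(BJ)/def2-SVP to PBE0-D3(BJ)/def2-SVP//B3LYP-D3(BJ)/def2-SVP raises the barrier, counted from the reactant at its lowest located minimum, by 3.4 kcal/mol. Finally, exchange both: in electronic energy in the gas phase, the change from B3LYP-D3(BJ)/def2-SVP to ωB97X-D/def2-TZVP//B3LYP-D3(BJ)/def2-SVP raises the barrier, counted from the reactant at its lowest located minimum, by 3.9 kcal/mol.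

One question remains: where does the step lead? It leads to `C[Si](C)(C)/C=C(\C=C=O)OC(F)(F)F`, and the two ends of the path still need comparing. One calculation finds a 0.4 kcal/mol reaction energy in electronic energy between the minima at the two ends of the path at B3LYP-D3(BJ)/def2-SVP in the gas phase. A second finds a 2.5 kcal/mol reaction energy in electronic energy between the minima at the two ends of the path at ωB97M-V/def2-TZVP//B3LYP-D3(BJ)/def2-SVP in the gas phase.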